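`C[C-:5](C)[NH+:1]=[CH2:9].C[CH3:3]`

Student: What happens to this step when one methyl group on C5 is replaced by a cyano group?

Tutor: Begin with the bonds. C5-H3 forms, C9-C3 forms, and C3-H3 breaks. Ethane hands H3 to C5 while its carbon C3 is joined to the methylene carbon C9. The whole event for the methyl member is `C[C-:5](C)[NH+:1]=[CH2:9].C[CH3:3]>>C[CH:5](C)[NH:1][CH2:9][CH2:3]C`, and for the cyano member it is `C[C-:5](C#N)[NH+:1]=[CH2:9].C[CH3:3]>>C[CH:5](C#N)[NH:1][CH2:9][CH2:3]C`. The reacting atoms form a ring of five atoms at the transition state. C5 carries the formal negative charge in both drawn partners, `[CH2:9]=[NH+:1][C-:5](C)C` and `[CH2:9]=[NH+:1][C-:5](C)C#N`, and N1 between C5 and C9 carries the positive one.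

Now locate the change. The varied group stands on C5 itself, an atom that receives a new bond. C9 lies two bonds away from it, across N1. What does the swap do to the barrier? How does each of the three bonds look at the saddle point of each member?

A word on conventions: what follows is electronic energy at ωB97M-V/def2-TZVP on geometries from B3LYP-D3(BJ)/def2-SVP in the gas phase wherever nothing else is named, with each barrier counted from the complex of the two partners. For the two members, from the methyl member to the cyano member the barrier in electronic energy above the complex of the two partners at ωB97M-V/def2-TZVP//B3LYP-D3(BJ)/def2-SVP in the gas phase goes up by 1.3 kcal/mol, from 40.8 kcal/mol to 42.1 kcal/mol.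

The group stands on C5. The bond to ask about next is C5-H3. In the optimised structures, C5-H3 at the transition state of the methyl member, 1.32 Å, is shorter than that bond at the transition state of the cyano member, 1.43 Å. To speak of how far a bond has come we need a definition: the bond orders are of Wiberg's kind, in the IAO basis, at B3LYP-D3(BJ)/def2-SVP. By that count, the share of its change in bond order that C5-H3 has made at the transition state of the cyano member, 49%, is smaller than that at the transition state of the methyl member, 58%.

Then the carbon-carbon bond at the other end of the dipole. For its length, C9-C3 at the transition state of the methyl member, 2.60 Å, is longer than that bond at the transition state of the cyano member, 2.31 Å. For its progress, the share of its change in bond order that C9-C3 has made at the transition state of the methyl member, 36%, and that at the transition state of the cyano member, 40%, are about the same. Within the methyl member, C5-H3 is further along than C9-C3 at the transition state of the methyl member.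

H3 has to leave C3. As computed, the share of its change in bond order that C3-H3 has made at the transition state of the cyano member, 51%, is smaller than that at the transition state of the methyl member, 57%. On the position along the path, the transition state is central in both members.

Where does the step end? At the product side, the reaction energy in electronic energy between the minima at the two ends of the path at ωB97M-V/def2-TZVP//B3LYP-D3(BJ)/def2-SVP in the gas phase for the methyl member, -47.1 kcal/mol, is lower than that for the cyano member, -41.1 kcal/mol.

And the C3-H3 distance at the transition state, beside the barrier?

In this pair the lower barrier in electronic energy above the complex of the two partners at ωB97M-V/def2-TZVP//B3LYP-D3(BJ)/def2-SVP in the gas phase goes with the longer C3-H3 distance at the transition state.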